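We write the step on the board: `CCC(=O)[C:7]1=[CH:3][C@H:4](C)[C:5](=[O:6])[CH2:8]1>>CCC(=O)[C:7](/[CH:3]=[CH:4]\C)=[CH2:8].[C-:5]#[O+:6]`. The left-hand molecule is a five-membered ring, and we walk round it. C5 is the ketone carbon, double-bonded to O6. One ring neighbour of C5 is C4, which bears a methyl group and a hydrogen. The other is C8, a methylene carbon. C3 and C7 share the ring's carbon-carbon double bond, and C7 also bears the propanoyl group.

Now we compare the two sides. C4-C5 and C8-C5 both break, and C5 departs with O6 as carbon monoxide. C4-C3 and C7-C8 each rise to a double bond, C5-O6 rises to a triple bond, and C3-C7 drops to a single bond. In the open-chain product, C8 is a methylene end on C7, the propanoyl group stays on C7, and the methyl group stays on C4.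

The step drawn here, read from left to right, is a cheletropic loss of carbon monoxide from a cyclic ketone to a diene.

Three questions stand on the board. How high is the saddle point of this change? What does the whole step cost from one side to the other? And how far do those numbers differ from level to level?

We find the saddle point and the minima on both sides by optimisation at B3LYP-D3(BJ)/def2-SVP, and every other level here is a single point on those geometries.

Energies are given in electronic energy at B3LYP-D3(BJ)/def2-SVP in the gas phase, unless something else is named, and a barrier is counted from the reactant at its lowest located minimum.

For the climb to the saddle point, the calculation gives a barrier of 57.5 kcal/mol in electronic energy above the reactant at its lowest located minimum at B3LYP-D3(BJ)/def2-SVP in the gas phase. Across the whole step we have a 32.8 kcal/mol reaction energy in electronic energy between the separate, relaxed molecules of the two sides at B3LYP-D3(BJ)/def2-SVP in the gas phase.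

Now we keep those geometries and turn to M06-2X/6-311+G(d,p).

The climb to the saddle point comes out as a barrier of 57.9 kcal/mol in electronic energy above the reactant at its lowest located minimum at M06-2X/6-311+G(d,p)//B3LYP-D3(BJ)/def2-SVP in the gas phase. For the whole step, the single points yield a 27.3 kcal/mol reaction energy in electronic energy between the separate, relaxed molecules of the two sides at M06-2X/6-311+G(d,p)//B3LYP-D3(BJ)/def2-SVP in the gas phase. Setting this beside the barrier we began with, in electronic energy in the gas phase, the change from B3LYP-D3(BJ)/def2-SVP to M06-2X/6-311+G(d,p)//B3LYP-D3(BJ)/def2-SVP moves the barrier, counted from the reactant at its lowest located minimum, by 0.4 kcal/mol, which counts as about the same.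

One level remains on our list, again on the same geometries.

Here the saddle point stands at a barrier of 62.5 kcal/mol in electronic energy above the reactant at its lowest located minimum at ωB97X-D/def2-TZVP//B3LYP-D3(BJ)/def2-SVP in the gas phase. The two sides of the step are separated by a 30.8 kcal/mol reaction energy in electronic energy between the separate, relaxed molecules of the two sides at ωB97X-D/def2-TZVP//B3LYP-D3(BJ)/def2-SVP in the gas phase. Returning to the barrier we began with, in electronic energy in the gas phase, the change from B3LYP-D3(BJ)/def2-SVP to ωB97X-D/def2-TZVP//B3LYP-D3(BJ)/def2-SVP raises the barrier, counted from the reactant at its lowest located minimum, by 5.0 kcal/mol.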